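Which bonds are gone when this bridged compound gives up carbon dioxide, and what stands at the atoms that lose them?

Here is the step as drawn: `CC1(C)[C@H](Cl)[C@@H:2]2[C:4](=O)[O:5][C@H:8]1[CH:7]=[CH:3]2>>O=[C:4]=[O:5].CC1(C)[C@H](Cl)[CH:2]=[CH:3][CH:7]=[CH:8]1`. As drawn, from left to right, this step is a retro-Diels-Alder loss of carbon dioxide from the bicyclic adduct of a 2-pyrone and an alkene.

Start with the groups at the two bridgehead carbons, C2 and C8. C2 carries one hydrogen, the carbonyl carbon C4, the alkene carbon C3 and a ring carbon bearing a chlorine atom. C8 carries one hydrogen, the oxygen O5, the alkene carbon C7 and a ring carbon bearing two methyl groups. Three bridges of two atoms each link the bridgeheads: C4 with O5 in the ester group, C3 with C7 in the double bond, and the chlorine-bearing carbon with the dimethyl carbon.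

Two molecules stand on the product side. One is carbon dioxide, made of C4, O5 and the carbonyl oxygen. The other is a cyclohexadiene, a six-membered carbon ring with two double bonds, a chlorine atom and two methyl groups.

Two bonds break, C2-C4 and C8-O5, and no new pair of atoms is joined. C2-C3 rises to a double bond, C7-C8 rises to a double bond, and C3-C7 drops to a single bond. O5-C4 rises to a double bond.

The comparison is of electronic energies in the gas phase; reaction energies are differences between the separate, relaxed molecules of the two sides; the two levels differ in how the energy is computed, not in the structures: the geometries are those of B3LYP-D3(BJ)/def2-SVP. This step's reaction energy reads -5.9 kcal/mol at B3LYP-D3(BJ)/def2-SVP and -4.3 kcal/mol at ωB97M-V/def2-TZVP; that is a shift of +1.6 kcal/mol. Among the 384 steps counted for this class, the median shift is +1.5 kcal/mol and eight of ten fall between +0.7 kcal/mol and +2.7 kcal/mol; among those counted, this step lies inside that span. For a further step in this class, the class's rule gives that step's reaction energy at ωB97M-V/def2-TZVP as the one at B3LYP-D3(BJ)/def2-SVP plus 1.5 kcal/mol, give or take 1.2 kcal/mol, that span's farthest reach from its median; what the margin covers is the shift's spread among the counted steps, not the error of either level. Applied to this step, the rule turns -5.9 kcal/mol into -4.4 kcal/mol (plus 1.5 kcal/mol); the calculation at ωB97M-V/def2-TZVP has -4.3 kcal/mol; the difference, 0.1 kcal/mol, is inside the margin.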